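A: The forecaster could see the structures, the bonds that change and what was asked, and it could see no number of the calculation. The step is drawn like this: `C1[C@H]([C@@H](C)[C@@H](OC(/C(=C\C)C)=O)[c:4]2[cH:5][c:7]3OCOc3c3c2[C@@]2(CO3)C(=C(C(C=C12)=O)OC)OC)C.[CH3:6]>>C1O[C:7]2C(=C3OC[C@]45C3=[C:4]([C@H](OC(/C(C)=C\C)=O)[C@@H]([C@@H](CC5=CC(C(=C4OC)OC)=O)C)C)[C@@H:5]2[CH3:6])O1`.

B: What can anyone read off those drawings?

A: In the substrate, C5 is the only carbon of the six-membered aromatic ring that bears a hydrogen. The methyl radical supplies C6, and C5-C6 forms. C5 keeps its hydrogen in the product. C5-C7 falls to a single bond, and C4-C5 turns into a single bond. The step is an attack of a small carbon radical on a carbon of a six-membered aromatic ring.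

B: What would serve as the baseline for the barrier?

A: The forecaster assumed that methyl addition to plain benzene would be the baseline. It reasoned that disturbing the ring would be the main cost. It reasoned that the new carbon-carbon bond would offset that cost.

B: And the groups on this ring?

A: The forecaster argued that they would change the barrier only a little. It expected no polar assistance from the three oxygen donors, since the methyl radical should be nearly neutral to slightly nucleophilic. It reasoned that the oxygen on C7 should stabilise the developing spin and lower the barrier slightly. It thought that the fused five-membered dioxole ring might make the change at C5 a little easier.

B: Would the approach to C5 cost much?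

A: The forecaster expected a small penalty, with one open face available to the radical.

B: And the forming bond?

A: The forecaster reasoned that the step should release a modest amount of energy. It expected an early transition state, with a long C5-C6 bond and little pyramidalisation at C5.

B: What stands behind the numbers?

A: The coordinates and energies stem from a neural network potential, OrbMol v2. Barriers count from the separate molecules, in gas-phase electronic energy.

B: How high does the barrier lie, then?

A: The step has a barrier that comes to 8.2 kcal/mol. The blind forecast of 8.0 kcal/mol for the barrier lay 0.2 kcal/mol too low. The path was traced from one starting conformer.

B: And the energy of the whole step?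

A: Here the calculation shows a reaction energy that comes to -17.1 kcal/mol between the separated, relaxed molecules of both sides.

B: What do the ring bonds at C5 look like?

A: They show C5-C7 measuring 1.37 Å at the path's start and C4-C5 measuring 1.41 Å in the path's first minimum. Next come C5-C7 measuring 1.39 Å in the transition state and C4-C5 measuring 1.44 Å at the transition state. Then come C5-C7 measuring 1.48 Å at the path's end and C4-C5 measuring 1.53 Å at the end of the path, with C5-C6 measuring 1.55 Å at the path's end beside them.

B: Which leaves the new bond at the saddle point?

A: The computed structure shows C5-C6 measuring 2.18 Å at the saddle point. The forecast of 2.30 Å for C5-C6 turned out 0.12 Å too long. The potential stands in for ωB97M-V with def2-TZVPD. The energy of the separated reactants was raised by four tenths of a kcal/mol, to match DFT on related steps.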